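`CCCO[C:9](=[O:6])[N:8](C)[SiH3:1]`

Reading the drawing first: N8 carries a methyl group and the silyl group, and it is bonded to C9. C9 holds O6 as its carbonyl oxygen and also bears the oxygen of the propoxy group. The step as drawn is `CCCO[C:9](=[O:6])[N:8](C)[SiH3:1]>>CCCO/[C:9]([O:6][SiH3:1])=[N:8]\C`.

As drawn, from left to right, this step is a 1,3-shift of a silyl group from nitrogen to oxygen.

Si1-O6 forms and Si1-N8 breaks. In the same step, N8-C9 rises to a double bond and C9-O6 drops to a single bond.

What would one expect from the structures alone? The forecaster pictured a compact cyclic saddle point with silicon bridging N8 and O6. The forecaster reasoned that silicon would expand its coordination readily, and it thought that partial bonds to both N8 and O6 would be affordable. The forecaster argued that conjugation with the carbonyl would loosen Si1-N8 and lower the barrier. The forecaster judged that the polarizable silicon would offset the cost of the cyclic geometry.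

For the end of the path, the forecaster reasoned that the stronger bond from silicon to oxygen would favour the product. It argued that giving up the carbamate's carbonyl stabilisation would pull the other way, and it concluded that the product would lie a little above the reactant.

For the energies below, unless something else is named, barriers are counted from the minimum at the reactant end of the path and given in electronic energy, in the gas phase, at ωB97M-V/def2-TZVP//B3LYP-D3(BJ)/def2-SVP.

The calculation places the saddle point at a barrier of 17.1 kcal/mol in electronic energy above the minimum at the reactant end of the path at ωB97M-V/def2-TZVP//B3LYP-D3(BJ)/def2-SVP in the gas phase.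

The blind forecast of 26.0 kcal/mol for the barrier in electronic energy above the minimum at the reactant end of the path at ωB97M-V/def2-TZVP//B3LYP-D3(BJ)/def2-SVP in the gas phase was 8.9 kcal/mol too high.

Now the kinds of energy, one at a time. With the zero-point term comes a barrier of 16.6 kcal/mol in electronic energy with zero-point energy above the minimum at the reactant end of the path at ωB97M-V/def2-TZVP//B3LYP-D3(BJ)/def2-SVP in the gas phase. Enthalpy brings a barrier of 16.3 kcal/mol in enthalpy above the minimum at the reactant end of the path at ωB97M-V/def2-TZVP//B3LYP-D3(BJ)/def2-SVP in the gas phase. Free energy comes next, with a barrier of 16.7 kcal/mol in free energy (harmonic, 1 atm) above the minimum at the reactant end of the path at ωB97M-V/def2-TZVP//B3LYP-D3(BJ)/def2-SVP in the gas phase. The standard state is the other setting here, and the harmonic treatment then carries a barrier of 16.7 kcal/mol in free energy (harmonic, 1 M) above the minimum at the reactant end of the path at ωB97M-V/def2-TZVP//B3LYP-D3(BJ)/def2-SVP in the gas phase.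

Note to self on low modes: the treatment after Grimme puts each vibration's entropy between that of a harmonic oscillator and that of a free rotor, the softer the vibration the closer to the rotor, while zero-point energy and enthalpy stay harmonic. This treatment yields a barrier of 16.8 kcal/mol in free energy (low modes after Grimme, 1 atm) above the minimum at the reactant end of the path at ωB97M-V/def2-TZVP//B3LYP-D3(BJ)/def2-SVP in the gas phase. Its entry for the other standard state is a barrier of 16.8 kcal/mol in free energy (low modes after Grimme, 1 M) above the minimum at the reactant end of the path at ωB97M-V/def2-TZVP//B3LYP-D3(BJ)/def2-SVP in the gas phase.

Where does the step lead? The path ends with a reaction energy that comes to 11.8 kcal/mol in electronic energy between the minima at the two ends of the path at ωB97M-V/def2-TZVP//B3LYP-D3(BJ)/def2-SVP in the gas phase. The geometry functional gives a reaction energy that comes to 13.1 kcal/mol in electronic energy between the minima at the two ends of the path at B3LYP-D3(BJ)/def2-SVP in the gas phase.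

The blind forecast of 3.0 kcal/mol for the reaction energy in electronic energy between the minima at the two ends of the path at ωB97M-V/def2-TZVP//B3LYP-D3(BJ)/def2-SVP in the gas phase was 8.8 kcal/mol too low.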